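Today you have one pair of starting structures and two ways for it to go: the diazo compound `C[C:2](C)=[N+:4]=[N-:9]` meets the alkene `C[C:7](C)=[CH:6]CC#N`. What do you see when you read the labels? In the diazo compound, C2 carries two methyl groups and is joined to N4, and N4 is joined to the end nitrogen N9. In the alkene, the double bond runs between C7, which carries two methyl groups, and C6, which carries one hydrogen and the arm that ends in the cyano group.

Both ends of the diazo unit, C2 and N9, must each find a carbon of that double bond, and a ring of five atoms closes. How many ways are there to do that? Two, and they differ only in which alkene carbon goes to which end. On the methyl-bearing carbon at nitrogen path, C7 ends up on N9: `C[C:2](C)=[N+:4]=[N-:9].C[C:7](C)=[CH:6]CC#N>>C[C:2]1(C)[N:4]=[N:9][C:7](C)(C)[CH:6]1CC#N`. Here C2-C6 and N9-C7 form. On the methyl-bearing carbon at carbon path, C7 ends up on C2: `C[C:2](C)=[N+:4]=[N-:9].C[C:7](C)=[CH:6]CC#N>>C[C:2]1(C)[N:4]=[N:9][C@@H:6](CC#N)[C:7]1(C)C`. Here C2-C7 and N9-C6 form. The two paths share this much: C2-N4 drops to a single bond, and C6-C7 drops to a single bond.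

What is open? How far have the two new bonds come at each transition state, how high is each barrier, and what sets the two saddle points apart?

You need a yardstick for the first question: by bond order is meant the Wiberg bond order in the IAO basis, at B3LYP-D3(BJ)/def2-SVP. Start with the methyl-bearing carbon at nitrogen path. Here C2-C6 has made 34% of its change in bond order at the transition state of the methyl-bearing carbon at nitrogen path. And the other new bond? N9-C7 has made 31% of its change in bond order. How do the two compare? At the transition state of the methyl-bearing carbon at nitrogen path, C2-C6 and N9-C7 are about equally far along.

Now turn to the methyl-bearing carbon at carbon path, where the reacting atoms form a ring of five atoms at the transition state. Take C2-C7: C2-C7 has made 36% of its change in bond order at the transition state of the methyl-bearing carbon at carbon path. Then N9-C6: N9-C6 has made 33% of its change in bond order. And the comparison on this path? C2-C7 and N9-C6 are about equally far along at the transition state of the methyl-bearing carbon at carbon path.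

Where on the way to the ring do these saddle points stand? The transition state is early in both paths.

Now for the heights. Unless something else is named, barriers are counted from the separated molecules and given in electronic energy, in the gas phase, at ωB97M-V/def2-TZVP//B3LYP-D3(BJ)/def2-SVP. Each path has its barrier, and the calculation sets them side by side: from the methyl-bearing carbon at carbon path to the methyl-bearing carbon at nitrogen path the barrier in electronic energy above the separated molecules at ωB97M-V/def2-TZVP//B3LYP-D3(BJ)/def2-SVP in the gas phase goes down by 2.2 kcal/mol, from 14.6 kcal/mol to 12.4 kcal/mol. What verdict does that give you? The methyl-bearing carbon at nitrogen path is favoured over the methyl-bearing carbon at carbon path, of the paths computed.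

What sets the two transition states apart? Begin with the bonds: the two paths are about the same in the mean share of their change in bond order that the two forming bonds have made and the synchronicity, all at the transition state. Then look at where each path ends, at its own ring. In the calculation, the reaction energy in electronic energy between the separate, relaxed molecules of the two sides at ωB97M-V/def2-TZVP//B3LYP-D3(BJ)/def2-SVP in the gas phase on the methyl-bearing carbon at carbon path, -41.6 kcal/mol, is higher than that on the methyl-bearing carbon at nitrogen path, -43.9 kcal/mol. Finally, go back to the two barriers and read them at the level of the geometries, where the calculation has it that the barrier in electronic energy above the separated molecules at B3LYP-D3(BJ)/def2-SVP in the gas phase on the methyl-bearing carbon at carbon path, 10.6 kcal/mol, is higher than that on the methyl-bearing carbon at nitrogen path, 9.0 kcal/mol.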